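Which bonds are made and broken between the labelled atoms in `CCOC[CH2:8][C:5](=O)[CH:6]=[N+:7]=[N-:1]>>CCOC[CH2:8][CH:6]=[C:5]=O.[N:7]#[N:1]`, and what barrier does this step have? The step drawn here, read from left to right, is a Wolff rearrangement.

C8-C6 has to be made, and C8-C5 and C6-N7 have to be broken: one bond forms and two bonds break. In the same step C5-C6 rises to a double bond, and N7-N1, a double bond as drawn, becomes a triple bond.

The reactant `CCOC[CH2:8][C:5](=O)[CH:6]=[N+:7]=[N-:1]` is an open-chain diazo ketone, with no ring anywhere in it. C5 is the carbonyl carbon, bonded to the carbonyl oxygen, to C8 and to C6. C6 bears one hydrogen and is doubly bonded to N7. N7 carries a formal positive charge, and N1, the terminal atom of the diazo group, carries a formal negative charge. C8 is a methylene carbon. Its other neighbour is a further methylene group, which bears the ether oxygen, and that oxygen carries an ethyl group. The ether oxygen stands two bonds from C8, and nothing in this ethoxymethyl group changes between the two sides of the reaction as drawn.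

Two molecules stand on the right. One is the ketene `CCOC[CH2:8][CH:6]=[C:5]=O`: C8 is now bonded to C6, which still bears its hydrogen, and C5 now has double bonds to C6 and to the oxygen. The other is dinitrogen, `[N:7]#[N:1]`, made of N7 and N1, and neither of these atoms carries a formal charge any more.

Geometries from B3LYP-D3(BJ)/def2-SVP; on them electronic energies in the gas phase, barriers from the reactant at its lowest located minimum. Between B3LYP-D3(BJ)/def2-SVP and ωB97M-V/def2-TZVP this step's barrier moves by -11.4 kcal/mol: from 44.3 kcal/mol to 32.9 kcal/mol. The 97 steps of its class computed alike show -10.2 kcal/mol in the median for that change, eight of ten between -11.1 kcal/mol and -8.2 kcal/mol: this step lies under the lower end of that span. What to allow for on a next step of this class computed alike: 2.0 kcal/mol around the barrier at B3LYP-D3(BJ)/def2-SVP with the class's median added, as in eight of ten or more of these steps. For this step too the sum came within the allowance: 34.1 kcal/mol, 1.2 kcal/mol from its barrier at ωB97M-V/def2-TZVP.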